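Look at the two molecules before you do anything else. The diene is `C[C:5]([CH:9]=[CH2:4])=[CH2:3]`: a methyl group sits on C5, an inner carbon, and the two ends, C3 and C4, are plain methylene groups. C3 is bonded to C5, the carbon with the methyl group; C4 is bonded to C9, which bears only hydrogen. The partner is `O=C1CC[CH:7]=[C:2]1Br`, a ring of five atoms with a carbonyl group. C2 bears the bromine and is bonded to the carbonyl carbon; C7 bears a hydrogen and is bonded to a ring methylene.

Which bonds can you make? On the para paths C4-C2 forms and C3-C7 forms, as in `C[C:5]([CH:9]=[CH2:4])=[CH2:3].O=C1CC[CH:7]=[C:2]1Br>>C[C:5]1=[CH:9][CH2:4][C@@:2]2(Br)C(=O)CC[C@H:7]2[CH2:3]1`. On the meta paths C4-C7 forms and C3-C2 forms, which gives `CC1=CC[C@H]2CCC(=O)[C@@]2(Br)C1`. Each pairing comes in an endo and an exo shape, so you have four paths, and in each the reacting atoms form a ring of six atoms at the transition state.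

What would you say from the structures alone? The forecaster reasoned that the methyl group on C5 pushes density toward C3. It thought that the carbonyl group draws density away from C7, and that C2 is buffered by the bromine lone pairs. Pairing C3 with C7 should then be the good match, and the meta paths should lie above the para paths. The forecaster argued that the endo shape gains from the carbonyl group meeting the diene, and that the exo shape would suffer repulsion from the bromine. It judged that the regiochemical preference would weigh a little more than the endo preference.

Now the energies need a convention: unless something else is named, an energy here is an electronic energy at ωB97M-V/def2-TZVP on geometries from B3LYP-D3(BJ)/def2-SVP in the gas phase, and a barrier is counted from the separated molecules. On the ranking, the blind forecast that the barriers would rise in the order the endo para path, the exo para path, the endo meta path and the exo meta path does not hold: in rising order of the barrier in electronic energy above the separated molecules at ωB97M-V/def2-TZVP//B3LYP-D3(BJ)/def2-SVP in the gas phase: the endo para path, 19.8 kcal/mol, and the endo meta path, 19.9 kcal/mol, about the same; the exo para path, 21.6 kcal/mol, and the exo meta path, 21.9 kcal/mol, about the same.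

How far have the new bonds come at each saddle point? You need one definition here: bond orders are Wiberg bond orders in the IAO basis, at B3LYP-D3(BJ)/def2-SVP. Take the endo para path: C4-C2 has covered 22% of the way to its product bond order at the transition state of the endo para path, and C3-C7 has covered 49% of the way to its product bond order. Turn to the exo meta path, where C4-C7 has covered 45% of the way to its product bond order at the transition state of the exo meta path, and C3-C2 has covered 26% of the way to its product bond order. On the endo meta path, at the transition state of the endo meta path, C4-C7 is further along than C3-C2. On the exo para path, at the transition state of the exo para path, C3-C7 is further along than C4-C2. As to the position along the way, the transition state is early in all four paths.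

And where do the products end up? For the four products the calculation has, in rising order of the reaction energy in electronic energy between the separate, relaxed molecules of the two sides at ωB97M-V/def2-TZVP//B3LYP-D3(BJ)/def2-SVP in the gas phase: the endo meta path, -45.2 kcal/mol, and the exo meta path, -45.2 kcal/mol, and the endo para path, -45.0 kcal/mol, and the exo para path, -45.0 kcal/mol, about the same.

Back to the two endo paths, then: the barrier in electronic energy above the separated molecules at ωB97M-V/def2-TZVP//B3LYP-D3(BJ)/def2-SVP in the gas phase of the endo meta path and that of the endo para path lie 0.1 kcal/mol apart, which counts as about the same. What does that leave you with? The endo para path and the endo meta path lie too close to name a winner.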